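Two bonds have to be made in `FC(F)(F)C(F)(F)[C:4](COC/[CH:3]=[CH:9]/[CH:8]=[CH2:2])=[CH2:6]>>FC(F)(F)C(F)(F)[C@:4]12COC[C@H:3]1[CH:9]=[CH:8][CH2:2][CH2:6]2`: C2-C6 and C3-C4. No bond breaks. The other changes are changes of bond order: C2-C8 drops to a single bond, C9-C3 drops to a single bond and C6-C4 drops to a single bond, while C8-C9 rises to a double bond.

Read the open chain from one end. The terminal methylene carbon C2 is double-bonded to C8, C8 is joined by a single bond to C9, and C9 is double-bonded to C3. These four carbons are the diene, with C2 and C3 as its termini. C3 carries a methylene group, which leads through the ether oxygen to another methylene group and on to C4. C4 bears the pentafluoroethyl group and is double-bonded to the terminal methylene carbon C6. That alkene is the partner of the diene, and the ether tether links the two within one molecule.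

Now count the rings of the product as drawn. C3-C4 closes a five-membered ring made of C3, C4, the two methylene carbons of the tether and the oxygen. C2-C6 closes a six-membered ring made of C2, C8, C9, C3, C4 and C6. The two rings share C3 and C4, and the one carbon-carbon double bond in the product is C8-C9. In the product C4 is bonded to four carbons, one of them in the pentafluoroethyl group, and C3 keeps its hydrogen. Both bonds form in the same step. How high is the barrier to this double ring closure?

Energies are electronic, at B3LYP-D3(BJ)/def2-SVP; the barrier is counted from the minimum at the reactant end of the path; each number in a solvent rests on single points at the gas-phase geometries and is set against the gas phase; 0.5 kcal/mol or less counts as about the same. The calculation gives this step a barrier of 16.1 kcal/mol in the gas phase. With the conductor-like model, acetonitrile raises the barrier by 0.1 kcal/mol; toluene leaves it unchanged to the tenth of a kcal/mol: both count as about the same as in the gas phase. With SMD, acetonitrile lowers the barrier by 0.2 kcal/mol; toluene lowers it by 0.3 kcal/mol: both count as about the same as in the gas phase. The conductor-like model and SMD lie within 0.5 kcal/mol of each other in the barrier, for each solvent. Charges are IAO charges. The labelled atoms are C2, C3, C8 and C9 of the diene and C4 and C6 of the alkene; at them C2-C6 and C3-C4 form, C8-C9 rises to a double bond, and C2-C8, C9-C3 and C6-C4 drop to single bonds. The labelled atoms bear about as much charge, whatever its sign, at the transition state as at the reactant end of the path. Take 100 steps computed alike whose labelled atoms bear about as much charge, signs aside, at the transition state: acetonitrile in the conductor-like model lowers the barrier in 46 of them, leaves it about the same in 36 and raises it in 18; this step is among the 36 with about the same barrier; in SMD acetonitrile leaves this step's barrier about the same.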